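Exam question: trace the reaction `C/[N+:4]([CH2-:3])=[CH:7]\C.C1CC1[C:6]#[CH:2]>>C[N:4]1[CH2:3][CH:2]=[C:6](C2CC2)[C@@H:7]1C` bond by bond along its path, from the reactant end to the product end.

Answer: two bonds have to be made, C7-C6 and C3-C2, and no bond has to be broken outright. C7-N4 is drawn as a double bond in the reactant and drops to a single bond. C6-C2 is drawn as a triple bond and drops to a double bond.

As drawn, from left to right, this step is a 1,3-dipolar cycloaddition of an azomethine ylide to an alkyne.

In `C/[N+:4]([CH2-:3])=[CH:7]\C`, N4 carries the formal positive charge and a methyl group, and C3 is the methylene end with the formal negative charge. C7, the other end of the double bond to N4, bears a methyl group. In `C1CC1[C:6]#[CH:2]`, C6 bears the cyclopropyl group and C2 is the terminal carbon with its hydrogen. The new bonds join C7 to C6 and C3 to C2, so C3, N4, C7, C6 and C2 make up the ring of five atoms at the transition state. In `C[N:4]1[CH2:3][CH:2]=[C:6](C2CC2)[C@@H:7]1C`, C3 and C7 both stay bonded to N4, and N4 sits in the ring between them. C3 remains a methylene group, C2 keeps its hydrogen, and C6 keeps the cyclopropyl group. C7, which keeps its methyl group, is the stereocentre drawn in the product.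

Barriers are counted from the complex of the two partners; unless something else is named they are given in electronic energy, in the gas phase, at B3LYP-D3(BJ)/def2-SVP. For the bonds, the bond orders are of Wiberg's kind, in the IAO basis.

Look at C7-C6 and C3-C2, where the new bonds close. In the calculation, once 1% of the stretch of the path in which the bonds change lies behind, the electronic energy at B3LYP-D3(BJ)/def2-SVP in the gas phase has come to 1.1 kcal/mol above the complex of the two partners; C7-C6 measures 2.82 Å (bond order 0.07), C3-C2 measures 2.80 Å (0.08).

Where does the transition state lie? 23% of the stretch of the path in which the bonds change lies before the transition state.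

How high does it stand? The climb comes out as a barrier of 2.3 kcal/mol above the complex of the two partners, in electronic energy at B3LYP-D3(BJ)/def2-SVP in the gas phase, with a barrier of 3.3 kcal/mol above the complex of the two partners, in electronic energy at ωB97M-V/def2-TZVP//B3LYP-D3(BJ)/def2-SVP in the gas phase right beside it.

How far have the forming bonds come at this transition state? The two forming bonds have made 16% of their change in bond order at the transition state, on average: by that measure (under 40% early, over 60% late) it is early; where it lies on the way, in per cent of the stretch, is another measure. The path has a single stage.

Turn again to C7-C6 and C3-C2. In the computed path, once 74% of the stretch of the path in which the bonds change lies behind, the electronic energy at B3LYP-D3(BJ)/def2-SVP in the gas phase has come to 31.1 kcal/mol below the complex of the two partners; C7-C6 measures 2.00 Å (bond order 0.73), C3-C2 measures 1.87 Å (0.82).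

At 74% of that stretch the path is not yet at its end: the energy there lies 46.7 kcal/mol above the minimum at the product end of the path. The calculation gives a -77.8 kcal/mol reaction energy between the minima at the two ends of the path, in electronic energy at B3LYP-D3(BJ)/def2-SVP in the gas phase.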